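Exam question: trace the step `CS(=O)(=O)[N:1]=[N+:8]=[N-:4].c1coc([C:3]#[CH:9])c1>>CS(=O)(=O)[n:1]1[n:8][n:4][cH:9][c:3]1-c1ccco1` along its path, from the reactant end to the product end.

Answer: at the reactant end stand two partners, the azide `CS(=O)(=O)[N:1]=[N+:8]=[N-:4]` and the alkyne `c1coc([C:3]#[CH:9])c1`. The azide is a chain of three nitrogens. N1 carries the sulfonyl group and is double-bonded to N8; N8 bears the formal positive charge and N4, the terminal atom of the chain, the formal negative charge. The alkyne has its triple bond between C3 and C9. C3 carries the furan ring, and C9 carries the terminal hydrogen.

The drawn product `CS(=O)(=O)[n:1]1[n:8][n:4][cH:9][c:3]1-c1ccco1` holds a new five-membered ring with three nitrogens and two carbons. Its atoms run N1, N8, N4, C9, C3 and back to N1. Each end of the chain meets one end of the triple bond: N1 meets C3 and N4 meets C9. Two bonds form, N1-C3 and N4-C9, so the sulfonyl group ends up on a ring nitrogen next to the carbon that bears the furan ring. The triple bond C3-C9 and the whole nitrogen chain become part of that ring.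

As drawn, from left to right, this step is a 1,3-dipolar cycloaddition of an azide to an alkyne.

Three matters stay open: where the transition state lies, how high the barrier stands, and how the two new bonds share the path. For the energies below, the level is B3LYP-D3(BJ)/def2-SVP in the gas phase, the energies are given in electronic energy and a barrier is counted from the complex of the two partners, unless something else is named. For the bonds, by bond order is meant the Wiberg bond order in the IAO basis. The path runs in one stage.

Where does the transition state lie? The transition state is reached at 29% of the stretch of the path in which the bonds change. Judged by how far the bond changes have come at the transition state, 22% on average (under 40% early, over 60% late), the transition state is early; the per cent of the stretch says where it lies on the way, which is another measure.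

How high is the barrier? The climb comes out as a barrier of 20.7 kcal/mol above the complex of the two partners, in electronic energy at B3LYP-D3(BJ)/def2-SVP in the gas phase. Beside it stands a barrier of 25.3 kcal/mol above the complex of the two partners, in electronic energy at ωB97M-V/def2-TZVP//B3LYP-D3(BJ)/def2-SVP in the gas phase.

Look at the pairs N1, C3 and N4, C9 beyond the transition state: at 48% of the stretch of the path in which the bonds change, the electronic energy at B3LYP-D3(BJ)/def2-SVP in the gas phase is 14.3 kcal/mol above the complex of the two partners, with N1-C3 at 2.17 Å (bond order 0.38), N4-C9 at 1.76 Å (0.72).

Do N1-C3 and N4-C9 change together or one after the other? Along the path N1-C3 lags behind N4-C9. Bond by bond, N4-C9 reaches half of its change at 45% of the stretch of the path in which the bonds change, and N1-C3 reaches half of its change at 66% of that stretch.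

Turning once more to N1 with C3 and N4 with C9, at 97% of the stretch of the path in which the bonds change, the electronic energy at B3LYP-D3(BJ)/def2-SVP in the gas phase is 36.5 kcal/mol below the complex of the two partners, with N1-C3 at 1.52 Å (bond order 1.07), N4-C9 at 1.38 Å (1.29).

The point at 97% of that stretch is not the path's end: its energy stands 20.3 kcal/mol above the minimum at the product end of the path. The calculation gives a reaction energy of -56.8 kcal/mol between the minima at the two ends of the path, in electronic energy at B3LYP-D3(BJ)/def2-SVP in the gas phase.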